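The methyl member: `C[CH:7]=[C:8]=O.CC(C)OC[CH:4]=[O:5]>>CC(C)OC[C@H:4]1[C@@H:7](C)[C:8](=O)[O:5]1`. The fluoro member: `O=[C:8]=[CH:7]F.CC(C)OC[CH:4]=[O:5]>>CC(C)OC[C@@H:4]1[C@H:7](F)[C:8](=O)[O:5]1`. The two reactions shown share their class: either one, taken from left to right as drawn, is a [2+2] cycloaddition of a ketene with a carbonyl compound to a beta-lactone.

One change separates the two: a methyl group on C7 in the methyl member, a fluoro group on C7 in the fluoro member. Left-hand side of each reaction: two separate molecules. One is the ketene, with C7 double-bonded to C8 and C8 double-bonded to its oxygen. The other is an aldehyde, shared by both members, with C4 double-bonded to O5 and an isopropoxymethyl chain on C4. Right-hand side of each reaction: one molecule, the beta-lactone, whose four-membered ring runs C4, C7, C8, O5. Bond changes, same for both members: C7-C4 forms and C8-O5 forms, two new bonds that the left-hand side lacks. C7-C8 drops to a single bond, and C4-O5 drops to a single bond. The changed group sits directly on an atom whose bonds change. On the left-hand side it stands on C7, the ketene carbon bound to C8. On the right-hand side it stands on C7 as well, now a ring atom bonded to C4 and C8.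

A reaction energy is, for both members, the difference between the separate, relaxed molecules of the two sides, left-hand side subtracted from right-hand side; reactants and products keep the structures optimised at B3LYP-D3(BJ)/def2-SVP, at whichever level their energy is computed; the four reaction energies are electronic energies, computed for the gas phase; which member has the lower, that is the more negative, reaction energy is said only for differences above 1.0 kcal/mol. At M06-2X/def2-TZVP, -35.0 kcal/mol is computed as the reaction energy of the methyl member, -45.4 kcal/mol as that of the fluoro member: the fluoro member is lower in reaction energy by 10.4 kcal/mol. The methyl member's reaction energy at ωB97M-V/def2-TZVP amounts to -36.7 kcal/mol, the fluoro member's to -46.5 kcal/mol: the fluoro member is lower in reaction energy by 9.8 kcal/mol. Subtracting the methyl member's reaction energy from the fluoro member's gives the energy of a formal exchange: the fluoro member's reaction forwards, the methyl member's backwards. On going from M06-2X/def2-TZVP to ωB97M-V/def2-TZVP the reaction energy of the methyl member shifts by -1.7 kcal/mol, the one of the fluoro member by -1.1 kcal/mol: the difference goes from -10.4 kcal/mol to -9.8 kcal/mol, a change of 0.6 kcal/mol. From 357 reactions of this class 461 pairs were formed and counted: a pair's difference changes by a median of 0.3 kcal/mol, against 1.6 kcal/mol for a reaction energy alone, both as sizes; in eight pairs out of ten the change is 0.5 kcal/mol or less; of 388 pairs with a lower member at M06-2X/def2-TZVP, that member is still the lower at ωB97M-V/def2-TZVP in 384, the other one in none, and the call is too close in 4; that count includes this pair. If a further pair from the class is to be judged, the difference at M06-2X/def2-TZVP serves as the estimate at ωB97M-V/def2-TZVP, to within 0.5 kcal/mol eight times out of ten; the ranking is kept in 384 of 388 ranked pairs; the 0.3 kcal/mol of a difference compares with 1.6 kcal/mol for a reaction energy on its own: at least double; the accuracy of either level is not what these counts test. This pair: a change of 0.6 kcal/mol in the difference, outside the 0.5 kcal/mol that covers eight pairs in ten; the ranking is the same both times: the fluoro member lies lower at M06-2X/def2-TZVP and at ωB97M-V/def2-TZVP.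

How often such an estimate holds was counted on some computed cases of the class; for further cases it may hold less often.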